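Which groups sit on and next to the reacting atoms can be read directly from the labelled reaction `C[C:2](=[O:1])/[CH:5]=[C:7](/c1cccc(C#N)c1)[CH3:9]>>C/[C:2]([OH:1])=[CH:5]/[C:7](c1cccc(C#N)c1)=[CH2:9]`. The step drawn here, read from left to right, is a [1,5] sigmatropic shift of hydrogen from a methyl group, cis to the carbonyl group, to the oxygen of an enone or enal, giving a dienol. The reactant is an enone. C2 is its carbonyl carbon, double-bonded to O1 and bearing a methyl group. C5 carries one hydrogen and stands between C2 and C7, joined to C7 by the carbon-carbon double bond. C7 bears two groups: an aryl group, which is a phenyl ring with a cyano group meta to the point of attachment, and the methyl carbon C9, one of whose hydrogens is named H9. H9 passes from C9 to O1: the H9-C9 bond breaks and the H9-O1 bond forms. C9-C7 rises to a double bond. C7-C5 drops to a single bond. C5-C2 rises to a double bond. C2-O1 drops to a single bond. In the dienol, O1 and H9 make up a hydroxyl group on C2, and C9 is a methylene end on C7. The barriers told here are electronic energies, all at B3LYP-D3(BJ)/def2-SVP; every structure stays as optimised in the gas phase; a solvent model changes the energy alone; each barrier stands above the reactant at its lowest located minimum. In the gas phase this step's barrier is 26.1 kcal/mol; in a conductor-like polarizable continuum model of acetonitrile it is 27.6 kcal/mol: the change of medium shifts the barrier by +1.5 kcal/mol. Across the 169 steps counted in this class, the shifts centre on a median of +1.1 kcal/mol, with eight of ten inside +0.7 kcal/mol to +1.5 kcal/mol; this step belongs to those counted and lies at the upper edge of that span. If a further step of this class is in question, the barrier in the conductor-like model of acetonitrile is estimated as the one in the gas phase plus 1.1 kcal/mol; the margin on that is 0.4 kcal/mol, the span's greatest distance from the median; such a margin leaves the continuum model's own error aside. On the present step 26.1 kcal/mol plus 1.1 kcal/mol comes out at 27.2 kcal/mol; in the conductor-like model of acetonitrile the calculation finds 27.6 kcal/mol, and that leaves 0.4 kcal/mol, inside the margin; the barrier in the gas phase, left as it is, lies 1.5 kcal/mol from the value computed in the conductor-like model of acetonitrile.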